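Exam question: trace the step `C[C:9](C)=[CH:7][N+](=O)[O-].CC(C)[C:6](=[O:8])[O:5][OH:4]>>C[C:9]1(C)[C@@H:7]([N+](=O)[O-])[O:4]1.CC(C)[C:6]([OH:8])=[O:5]` from the reactant end of its path to the product end, and say where the transition state lies and in which sequence the bonds change.

Answer: three bonds have to be made, C9-O4, C7-O4 and H4-O8, and two have to be broken, O4-H4 and O4-O5. In addition, C9-C7 drops to a single bond, C6-O8 drops to a single bond and O5-C6 rises to a double bond. In `CC(C)[C:6](=[O:8])[O:5][OH:4]`, O4 is the end oxygen of the peroxy group: it carries H4 and is bonded to O5, and O5 is bonded to C6, the carbon that also carries the carbonyl oxygen O8. In `C[C:9](C)=[CH:7][N+](=O)[O-]`, C9 carries two methyl groups, C7 carries the nitro group and one hydrogen, and the two are joined by the double bond. So O4 moves from O5 onto both alkene carbons, and H4 moves from O4 to O8 within the same molecule. The product `CC1(C)O[C@@H]1[N+](=O)[O-]` holds a three-membered ring, and `CC(C)C(=O)O` is the carboxylic acid left over. As drawn, from left to right, this step is an epoxidation of an alkene by a peracid (the Prilezhaev reaction).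

Now the path, with O4 in view. Unless something else is named, an energy here is an electronic energy at B3LYP-D3(BJ)/def2-SVP in the gas phase, and a barrier is counted from the complex of the two partners. By bond order is meant the Wiberg bond order in the IAO basis. Look at O4 with its neighbours C9, C7, H4 and O5, and at H4-O8. 4% into the stretch of the path in which the bonds change, the electronic energy at B3LYP-D3(BJ)/def2-SVP in the gas phase stands at 12.2 kcal/mol above the complex of the two partners; C9-O4 is 2.34 Å long (bond order 0.05), C7-O4 is 2.46 Å long (0.04), H4-O8 is 1.68 Å long (0.12), O4-H4 is 1.00 Å long (0.74), O4-O5 is 1.46 Å long (0.92).

Where does the transition state lie? The transition state comes at 45% of the stretch of the path in which the bonds change. How high does it stand? The calculation gives a 25.2 kcal/mol barrier in electronic energy above the complex of the two partners at B3LYP-D3(BJ)/def2-SVP in the gas phase. Beside it stands a 33.8 kcal/mol barrier in electronic energy above the complex of the two partners at ωB97M-V/def2-TZVP//B3LYP-D3(BJ)/def2-SVP in the gas phase. How far have the bonds changed there? The several forming and breaking bonds have made 32% of their change in bond order at the transition state, on average: by that measure (under 40% early, over 60% late) it is early; where it lies on the way, in per cent of the stretch, is another measure. Which of the bonds around O4 are further along at that point? O4-O5 is further along than O4-H4 at the transition state, and C9-O4 is further along than H4-O8 at the transition state.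

Do the bonds change together or one after the other? Along the path O4-O5 changes before O4-H4, and along the path C9-O4 changes before H4-O8. For H4 itself, along the path H4-O8 and O4-H4 change together. Bond by bond, O4-O5 reaches half of its change at 46% of the stretch of the path in which the bonds change, and O4-H4 reaches half of its change at 73% of that stretch. On the carbon side, C9-O4 reaches half of its change at 52% of that stretch, and C7-O4 reaches half of its change at 60% of that stretch. The path has a single stage.

Now turn to C7-O4 and O4-O5 once more. 50% into the stretch of the path in which the bonds change, the electronic energy at B3LYP-D3(BJ)/def2-SVP in the gas phase stands at 25.1 kcal/mol above the complex of the two partners; C9-O4 is 1.90 Å long (bond order 0.40), C7-O4 is 2.01 Å long (0.37), H4-O8 is 1.52 Å long (0.21), O4-H4 is 1.04 Å long (0.65), O4-O5 is 1.91 Å long (0.43). The point at 50% of that stretch is not the path's end: its energy stands 76.4 kcal/mol above the minimum at the product end of the path. The computed step has a -51.3 kcal/mol reaction energy in electronic energy between the minima at the two ends of the path at B3LYP-D3(BJ)/def2-SVP in the gas phase.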